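What do the drawn structures show? In both members the same enamine `C/[CH:4]=[CH:8]\N` meets a carbonyl compound. C4 bears a methyl group and C8 bears an amino group. The carbonyl partner is `N[CH:9]=[O:5]` in the amino member and `C[CH:9]=[O:5]` in the methyl member.

Which bonds change? C8-C9 forms and C4-O5 forms, so a ring of four atoms closes, as `C/[CH:4]=[CH:8]\N.N[CH:9]=[O:5]>>C[CH:4]1[O:5][CH:9](N)[CH:8]1N` shows for the amino member. The double bond C8-C4 drops to a single bond, and C9-O5 drops to a single bond as well. The products are `CC1OC(N)C1N` and `CC1OC(C)C1N`.

Where does the one change sit? The varied group stands on C9, an atom that gains a bond.

What would one expect from this? The forecaster reasoned that the lone pair of an amino group on C9 is shared with the carbonyl group in the reactant. It reasoned that this sharing should be given up as C9 bends toward four bonds and the carbonyl bond loses double-bond character. The reactant would thereby be stabilised against the transition state. The forecaster judged that the amino group should also make C9 a poorer target for the incoming C8. A methyl group was expected to bring none of that stabilisation. The forecaster thought that some help from the amino group at the transition state was possible, but it judged the loss of conjugation to weigh heavier.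

How are the energies meant? For this text, what follows is electronic energy at B3LYP-D3/TZVP in the gas phase wherever nothing else is named, with each barrier counted from the separate reactants, each as the data set optimised it on its own. The energies are the RGD1 data set's own, at B3LYP-D3/TZVP; the set assigned each saddle point to its reaction with a trained classifier and reports no path followed from any of them at a DFT level; bond orders and charges are ours, at B3LYP-D3(BJ)/def2-SVP on the data set's geometries.

What does the change do to the barrier? The calculation gives that the barrier in electronic energy at B3LYP-D3/TZVP in the gas phase (above the separate reactants, each as the data set optimised it on its own) of the amino member lies 5.3 kcal/mol above that of the methyl member. On the two barriers side by side: the blind forecast that the methyl member would have the lower barrier holds: the barrier in electronic energy at B3LYP-D3/TZVP in the gas phase (above the separate reactants, each as the data set optimised it on its own) for the methyl member, 59.1 kcal/mol, is lower than that for the amino member, 64.4 kcal/mol. On the size of the gap: the blind forecast of 5.0 kcal/mol for the gap by which the methyl member would lie below the other, both barriers taken in electronic energy at B3LYP-D3/TZVP in the gas phase (above the separate reactants, each as the data set optimised it on its own), came out 0.3 kcal/mol too small, which counts as a hit.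

How far have the bonds come at each saddle point? As to the measure, bond orders are Wiberg bond orders in the IAO basis, at B3LYP-D3(BJ)/def2-SVP on the data set's geometries. The bond at the varied carbon is the one to ask about: the share of its change in bond order that C9-C8 has made at the transition state of the methyl member, 61%, is larger than the share of its change in bond order that C8-C9 has made at the transition state of the amino member, 50%. For the bond to oxygen, the share of its change in bond order that O5-C4 has made at the transition state of the methyl member, 35%, and the share of its change in bond order that C4-O5 has made at the transition state of the amino member, 38%, are about the same. Within the methyl member, C9-C8 is further along than O5-C4 at the transition state of the methyl member.

How evenly do the bonds change? The calculation finds that the synchronicity at the transition state of the amino member, 0.86, is larger than that at the transition state of the methyl member, 0.74. On the average of the two new bonds, the mean share of their change in bond order that the two forming bonds have made at the transition state of the methyl member, 48%, and that at the transition state of the amino member, 44%, are about the same, and the transition state is central in both members.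

What about the product side? The calculation gives that the reaction energy in electronic energy at B3LYP-D3/TZVP in the gas phase (between the molecules of the two sides, each as the data set optimised it on its own) for the methyl member, 0.4 kcal/mol, is lower than that for the amino member, 14.6 kcal/mol.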